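`C[C:9]#[N+:2][O-:6].CC/[CH:1]=[CH:5]/[N+](=O)[O-]>>CC[C@@H:1]1[C:9](C)=[N:2][O:6][C@H:5]1[N+](=O)[O-]`

`C[C:9]#[N+:2][O-:6].O=[N+]([O-])/[CH:5]=[CH:1]/C1CC1>>C[C:9]1=[N:2][O:6][C@H:5]([N+](=O)[O-])[C@H:1]1C1CC1`

The pair shown is made of two reactions of a single class: from left to right as drawn, a 1,3-dipolar cycloaddition of a nitrile oxide to an alkene each time.

The single change between the ethyl member and the cyclopropyl member is the group on C1. On the left-hand side of each reaction stand two separate molecules. One is the nitrile oxide, a chain of C9, N2 and O6 with a methyl group on C9, a formal positive charge on N2 and a formal negative charge on O6. The other is an alkene with a double bond between C1 and C5, a nitro group on C5 and the varied group on C1. The right-hand side of each reaction is one molecule, with a five-membered ring of C1, C9, N2, O6 and C5. Two bonds form, C9-C1 and O6-C5. No bond between two atoms is lost outright. C1-C5 drops to a single bond, and C9-N2, triple on the left, stands double in the ring. The formal charges on N2 and O6 are gone on the right. The varied group sits directly on C1 on both sides: an alkene carbon on the left, and on the right a ring carbon bearing the new bond to C9.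

The four reaction energies are electronic energies, computed for the gas phase; a reaction energy is, for both members, the difference between the separate, relaxed molecules of the two sides, left-hand side subtracted from right-hand side; at neither level is a structure relaxed again: reactants and products stand as optimised at B3LYP-D3(BJ)/def2-SVP; lower means further towards the negative; at 1.0 kcal/mol or less apart, two reaction energies are too close to call.

At B3LYP-D3(BJ)/def2-SVP the ethyl member shows a reaction energy of -41.6 kcal/mol, the cyclopropyl member one of -40.2 kcal/mol; the difference comes to 1.4 kcal/mol, and the lower value belongs to the ethyl member.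

For the reaction energy at B3LYP-D3(BJ)/def2-TZVP the calculation returns -37.5 kcal/mol for the ethyl member and -35.6 kcal/mol for the cyclopropyl member; the ethyl member's reaction energy is the lower of the two, by 1.9 kcal/mol.

The difference, the cyclopropyl member's reaction energy less the ethyl member's, is what a formal exchange would cost or give: the cyclopropyl member's reaction forwards together with the ethyl member's backwards.

The shifts from B3LYP-D3(BJ)/def2-SVP to B3LYP-D3(BJ)/def2-TZVP are +4.1 kcal/mol (the ethyl member) and +4.6 kcal/mol (the cyclopropyl member); with its sign, the difference is +1.4 kcal/mol before and +1.9 kcal/mol after the change, 0.5 kcal/mol apart.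

For this class the count runs over 865 pairs, which draw on 961 reactions: 0.5 kcal/mol is the median size of a difference's change, 4.4 kcal/mol that of a reaction energy's shift; in eight pairs out of ten the change is 0.9 kcal/mol or less; 624 pairs can be ranked at B3LYP-D3(BJ)/def2-SVP, and at B3LYP-D3(BJ)/def2-TZVP the ranking is unchanged in 541, reversed in none and lost, as too close, in 83; that count includes this pair.

Looking ahead to the next pair of this class, the difference at B3LYP-D3(BJ)/def2-SVP is kept as the estimate at B3LYP-D3(BJ)/def2-TZVP, with 0.9 kcal/mol either way covering eight cases out of ten; the lower member stays the lower in 541 of 624 pairs that can be ranked; the 0.5 kcal/mol of a difference compares with 4.4 kcal/mol for a reaction energy on its own: at least double; the counts compare one setting with the other and give no verdict on either level.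

Held against that rule, this pair's difference changes by 0.5 kcal/mol, within the rule's 0.9 kcal/mol; and the ethyl member keeps the lower reaction energy from B3LYP-D3(BJ)/def2-SVP to B3LYP-D3(BJ)/def2-TZVP.

How often such an estimate holds was counted on some computed cases of the class; for further cases it may hold less often.

On the same geometries the more reliable ωB97M-V/def2-TZVP gives reaction energies of -49.0 kcal/mol for the ethyl member and -48.1 kcal/mol for the cyclopropyl member. By those values the two reaction energies are too close to rank.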